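What sits at the reacting atoms? You read that off the drawing: `C[C:3]1=[CH:7][CH:8]=[C:1](c2ccoc2)[CH2:10][CH2:4]1.[CH:11]#[CH:5]>>C[c:3]1[cH:7][cH:8][c:1](-c2ccoc2)[cH:10][cH:4]1.[CH2:11]=[CH2:5]`. The step drawn here, read from left to right, is a transfer of two hydrogens from a cyclohexadiene to an alkyne, drawn as one step. Start with the six-membered ring of `C[C:3]1=[CH:7][CH:8]=[C:1](c2ccoc2)[CH2:10][CH2:4]1`. It has two neighbouring methylene carbons, C10 and C4, and each holds one hydrogen that moves, here named H10 on C10 and H4 on C4, beside a second hydrogen that stays. Next to C10 stands C1, which carries a furan ring bonded through a carbon that is not adjacent to its oxygen. Next to C4 stands C3, which carries a methyl group. C1 and C3 are the ends of the diene: C3-C7 and C8-C1 are drawn double, with C7-C8 single between them. And the partner? `[CH:11]#[CH:5]` is acetylene: C11 and C5, joined by a triple bond, each bear one hydrogen and no other group. Which bonds change? H10-C10 breaks and H10-C11 forms; C4-H4 breaks and H4-C5 forms. C11-C5 turns from a triple bond into a double bond. In the ring, C3-C7 and C8-C1 lose double-bond character, while C7-C8, C10-C1, C4-C3 and C10-C4 gain it. What is new at the end? A benzene ring, in which C10 and C4 bear one hydrogen each, and a molecule of ethene, in which C11 and C5 bear two hydrogens each. Measured from the separated molecules, the two barriers share one level, B3LYP-D3(BJ)/def2-SVP, which also gave geometries and harmonic frequencies; each gas counts as ideal, 1 atm, 298.15 K; in this class two molecules meet at the saddle point. To the electronic barrier are added the changes in zero-point energy and thermal enthalpy and the entropy term, which is minus the temperature times the change in entropy. The electronic barrier of this step, 22.5 kcal/mol, becomes 29.7 kcal/mol in free energy: the correction amounts to +7.2 kcal/mol. At the saddle point the two partners travel and tumble as one body; the free motion that is lost shows in the entropy term, +10.8 kcal/mol by itself. 46 steps of the class are counted: their median correction is +7.6 kcal/mol, and four of five run from +7.1 kcal/mol to +9.1 kcal/mol; this step's correction lies inside that range. With 7.6 kcal/mol added, the electronic barrier met the barrier in free energy within 1.5 kcal/mol in at least four of five counted steps; the same serves for a further step of the class. On this step the rule predicts 30.1 kcal/mol, the calculation finds 29.7 kcal/mol, 0.4 kcal/mol away, inside the margin.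

How often such an estimate holds was counted on some computed cases of the class; for further cases it may hold less often.

With the geometries unchanged, a better level, ωB97M-V/def2-TZVP, gives this step an electronic barrier of 33.0 kcal/mol.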